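`CC[N:1]=[N+:5]=[N-:4].FC(F)(F)C[C:9]#[CH:6]>>CC[n:1]1[n:5][n:4][cH:6][c:9]1CC(F)(F)F`

`CC[N:1]=[N+:5]=[N-:4].C1COC(C[C:9]#[CH:6])O1>>CC[n:1]1[n:5][n:4][cH:6][c:9]1CC1OCCO1`

The two reactions drawn here belong to one class: read from left to right, each is a 1,3-dipolar cycloaddition of an azide to an alkyne.

The single change between the two structures is the group on the methylene carbon of the alkyne: a trifluoromethyl group in the trifluoromethyl member, a 1,3-dioxolan-2-yl group in the 1,3-dioxolan-2-yl member. A trifluoromethyl group is one carbon bearing three fluorine atoms. A 1,3-dioxolan-2-yl group is a saturated five-membered ring of three carbons and two oxygens, attached through the ring carbon that lies between the two oxygens. The other reactant is ethyl azide in both members: a chain of N1, N5 and N4, with the ethyl group on N1, a formal positive charge on N5 and a formal negative charge on N4. The alkyne is terminal, with hydrogen on C6 and the methylene carbon on C9. In both members N1-C9 and N4-C6 form, and no bond breaks. The changed group stands on neither C9 nor C6, but on a neighbour of C9: the methylene carbon lies between it and C9. The atoms N1, N5, N4, C6 and C9 close into a 1,2,3-triazole ring. Each product carries the ethyl group on N1, hydrogen on C6, and on C9 the methylene carbon with its group.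

One set of geometries, from B3LYP-D3(BJ)/def2-SVP, serves both levels; all barriers here are electronic energies in the gas phase; a gap is called only where it is larger than 1.0 kcal/mol; for either member a barrier is the height above the separated molecules. For the trifluoromethyl member the barrier at B3LYP-D3(BJ)/def2-SVP is 13.3 kcal/mol, for the 1,3-dioxolan-2-yl member it is 11.5 kcal/mol: the two lie 1.8 kcal/mol apart, and the 1,3-dioxolan-2-yl member has the lower barrier. The trifluoromethyl member comes to a barrier of 18.9 kcal/mol at ωB97M-V/def2-TZVP, the 1,3-dioxolan-2-yl member to one of 18.5 kcal/mol: the two lie 0.4 kcal/mol apart, too close to call. Between B3LYP-D3(BJ)/def2-SVP and ωB97M-V/def2-TZVP the two barriers move by +5.6 kcal/mol (the trifluoromethyl member) and +7.0 kcal/mol (the 1,3-dioxolan-2-yl member); the gap, the 1,3-dioxolan-2-yl member's barrier less the trifluoromethyl member's, goes from -1.8 kcal/mol to -0.4 kcal/mol: a move of 1.4 kcal/mol. Taking the counted pairs of the class together, 697 pairs of 504 reactions, a gap moves by 0.3 kcal/mol in the median where a barrier moves by 6.0 kcal/mol (sizes alone), and by 0.7 kcal/mol or less in eight pairs of ten; of the 370 pairs with a called gap at B3LYP-D3(BJ)/def2-SVP the order is the same at ωB97M-V/def2-TZVP for 315, the other way round for 1 and too close to call for 54; the class's count takes in this pair too. With a further pair of the class in view, the gap at ωB97M-V/def2-TZVP is usually found within 0.7 kcal/mol of the gap at B3LYP-D3(BJ)/def2-SVP; a single barrier is another matter: its median move, 6.0 kcal/mol, is at least twice the gap's, 0.3 kcal/mol; these numbers leave aside how near either level comes to the truth. With 1.4 kcal/mol, the move of this pair's gap lies beyond the allowance of 0.7 kcal/mol; the 1,3-dioxolan-2-yl member has the lower barrier at B3LYP-D3(BJ)/def2-SVP; at ωB97M-V/def2-TZVP the two are too close to call.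

How often such an estimate holds was counted on some computed cases of the class; for further cases it may hold less often.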